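Bonds to track in `CC(=O)[C@@H:5]1[CH:2]=[CH:6][CH2:1][S:9]1(=O)=O>>CC(=O)/[CH:5]=[CH:2]\[CH:6]=[CH2:1].O=[S:9]=O`: C5-S9 and C1-S9 are the two that break, and both belong to S9. The step drawn here, read from left to right, is a cheletropic loss of sulfur dioxide from a 3-sulfolene to a diene. The reactant `CC(=O)[C@@H:5]1[CH:2]=[CH:6][CH2:1][S:9]1(=O)=O` is a five-membered ring of one sulfur and four carbons. S9 is the ring's sulfur, and it carries two oxygens on top of its bonds to C5 and C1. C5 bears a hydrogen and an acetyl group, and it is drawn with a defined configuration. C1 is a methylene carbon. C2 and C6 are the ring carbons joined by the double bond, with one hydrogen each, C2 bonded to C5 and C6 bonded to C1. Two molecules stand on the other side. One is `O=[S:9]=O`, which is S9 with its two oxygens. The other is the open-chain diene `[CH2:1]=[CH:6]/[CH:2]=[CH:5]\C(C)=O`, with C5, C2, C6 and C1 in a row and the acetyl group on C5. C5-C2 rises to a double bond, C6-C1 rises to a double bond, and C2-C6 drops to a single bond. The new double bond C5-C2 is drawn cis, with the acetyl group and C6 on the same side. Reaction energies are differences between the separate, relaxed molecules of the two sides; electronic energies in the gas phase are used throughout; the geometries come from B3LYP-D3(BJ)/def2-SVP and stay the same at both levels. This step's reaction energy reads 4.5 kcal/mol at B3LYP-D3(BJ)/def2-SVP and 8.4 kcal/mol at B3LYP-D3(BJ)/def2-TZVP; that is a shift of +3.9 kcal/mol. Among the 493 steps counted for this class, the median shift is +4.1 kcal/mol, with eight of ten between +2.3 kcal/mol and +5.6 kcal/mol; among those counted, this step lies inside that span. Given a further step of the class, the estimate of the reaction energy at B3LYP-D3(BJ)/def2-TZVP is the value at B3LYP-D3(BJ)/def2-SVP plus 4.1 kcal/mol, usually to within 1.8 kcal/mol, that span's farthest reach from its median; the margin tells how well the one level can stand in for the other in this class, not how accurate either is. For this step the rule yields 4.5 kcal/mol plus 4.1 kcal/mol, that is 8.6 kcal/mol, against 8.4 kcal/mol at B3LYP-D3(BJ)/def2-TZVP; 0.2 kcal/mol apart, inside the margin.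

How often such an estimate holds was counted on some computed cases of the class; for further cases it may hold less often.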